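`CC(C)(C)[C:7](c1ccccc1F)=[O+:3][BH3-:4]`

The bonds to be made and broken lie among the named atoms H4, C7 and B4 of `CC(C)(C)[C:7](c1ccccc1F)=[O+:3][BH3-:4]>>CC(C)(C)[C@@H:7](c1ccccc1F)[O:3][BH2:4]`. As drawn, from left to right, this step is a hydride shift from boron to carbon in the Lewis adduct of a borane and a carbonyl compound.

Which bonds are new on the product side, and which are gone? H4-C7 forms and B4-H4 breaks, as H4 passes from B4 to C7. C7-O3, drawn double on the left, drops to a single bond.

What is the molecule on the left? It is one species, a ketone whose oxygen O3 is bound to B4. B4 bears three hydrogens, H4 among them, and a formal negative charge, while O3 bears a formal positive charge. The carbonyl carbon C7 bears a tert-butyl group and an ortho-fluorophenyl group.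

What is the molecule on the right? It is again one species, a neutral alkoxyborane, with no formal charge on O3 or B4. B4 bears two hydrogens and O3. C7 now bears four different groups, the former H4 and O3 among them, and the product is drawn with one defined configuration at that carbon.

The energies are electronic, in the gas phase; each reaction energy is taken between the reactant and the product, each at its lowest located minimum; the geometries come from B3LYP-D3(BJ)/def2-SVP and stay the same at both levels. This step's reaction energy is -41.6 kcal/mol at M06-2X/def2-TZVP and -39.3 kcal/mol at ωB97M-V/def2-TZVP; that is a shift of +2.3 kcal/mol. Within the class, over 253 counted steps, the shift has a median of +2.2 kcal/mol, eight of ten from +1.8 kcal/mol to +2.6 kcal/mol; among those counted, this step lies inside that span. For a further step of this class, add 2.2 kcal/mol to the value at M06-2X/def2-TZVP, and the result estimates that step's reaction energy at ωB97M-V/def2-TZVP, give or take 0.4 kcal/mol, that span's farthest reach from its median; what the margin covers is the shift's spread among the counted steps, not the error of either level. On this step: -41.6 kcal/mol plus 2.2 kcal/mol gives -39.4 kcal/mol; the calculation at ωB97M-V/def2-TZVP has -39.3 kcal/mol, 0.1 kcal/mol away, inside the margin.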